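`C[CH:7]=[N+:4]=[N-:8].CC(C)[C:3]#[CH:5]`

Look at the ring of five atoms in which the bonds change: C7, N4, N8, C5 and C3. The reaction as drawn is `C[CH:7]=[N+:4]=[N-:8].CC(C)[C:3]#[CH:5]>>CC(C)[C:3]1=[CH:5][N:8]=[N:4][C@H:7]1C`. As drawn, from left to right, this step is a 1,3-dipolar cycloaddition of a diazo compound to an alkyne.

Read the two sides against each other. Two bonds form, C7-C3 and N8-C5, and they close the ring. C7-N4 drops to a single bond. C3-C5 is a triple bond on the left and a double bond on the right. C3 carries the isopropyl group, and C7 carries the methyl group.

One saddle point lies between these two ends. How high is it? And when you quote its barrier, which number do you mean? Does your answer depend on the kind of energy you pick?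

You need a stated convention to begin with. Unless something else is named, barriers are counted from the separated molecules and given in electronic energy, in the gas phase, at ωB97M-V/def2-TZVP//B3LYP-D3(BJ)/def2-SVP. The bare electronic energy gives you a 16.4 kcal/mol barrier in electronic energy above the separated molecules at ωB97M-V/def2-TZVP//B3LYP-D3(BJ)/def2-SVP in the gas phase.

Now walk through the other kinds of energy, one at a time. Zero-point energy brings you to a 17.6 kcal/mol barrier in electronic energy with zero-point energy above the separated molecules at ωB97M-V/def2-TZVP//B3LYP-D3(BJ)/def2-SVP in the gas phase. And the shift on its own? At B3LYP-D3(BJ)/def2-SVP in the gas phase, electronic energy with zero-point energy in place of electronic energy raises the barrier, counted from the separated molecules, by 1.2 kcal/mol.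

Enthalpy is next, and there you find a 16.9 kcal/mol barrier in enthalpy above the separated molecules at ωB97M-V/def2-TZVP//B3LYP-D3(BJ)/def2-SVP in the gas phase. What about its shift? At B3LYP-D3(BJ)/def2-SVP in the gas phase, enthalpy in place of electronic energy moves the barrier, counted from the separated molecules, by 0.5 kcal/mol: the two values count as about the same.

Now take free energy, with the harmonic treatment, and you have a 30.1 kcal/mol barrier in free energy (harmonic, 1 atm) above the separated molecules at ωB97M-V/def2-TZVP//B3LYP-D3(BJ)/def2-SVP in the gas phase. Its shift? At B3LYP-D3(BJ)/def2-SVP in the gas phase, free energy (harmonic, 1 atm) in place of electronic energy raises the barrier, counted from the separated molecules, by 13.7 kcal/mol. Change the treatment of the low modes, and you arrive at a 30.5 kcal/mol barrier in free energy (low modes after Grimme, 1 atm) above the separated molecules at ωB97M-V/def2-TZVP//B3LYP-D3(BJ)/def2-SVP in the gas phase.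

What is left to choose? The standard state. A standard state is the reference concentration at which every dissolved species is taken to stand when its free energy is quoted. On the molar standard state, the harmonic treatment comes to a 28.2 kcal/mol barrier in free energy (harmonic, 1 M) above the separated molecules at ωB97M-V/def2-TZVP//B3LYP-D3(BJ)/def2-SVP in the gas phase. With the low modes treated as before, you get a 28.6 kcal/mol barrier in free energy (low modes after Grimme, 1 M) above the separated molecules at ωB97M-V/def2-TZVP//B3LYP-D3(BJ)/def2-SVP in the gas phase.

Where does the step lead? The step shows a reaction energy of -51.1 kcal/mol in electronic energy between the minima at the two ends of the path at B3LYP-D3(BJ)/def2-SVP in the gas phase. The step also shows a reaction energy of -54.4 kcal/mol in electronic energy between the minima at the two ends of the path at ωB97M-V/def2-TZVP//B3LYP-D3(BJ)/def2-SVP in the gas phase.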